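How high is the barrier of the step `COC(=O)C[N:2]=[N+:6]=[N-:5].C/[CH:4]=[CH:8]/CO>>COC(=O)C[N:2]1[N:6]=[N:5][C@H:8](CO)[C@H:4]1C`, and on which choices does that figure rest?

N2 carries a methylene group bonded to the ester group, and N6 joins it to the terminal N5. C4 carries a methyl group, C8 carries a hydroxymethyl group, and the two are joined by a trans double bond. N2-C4 and N5-C8 are new bonds, and the product holds a ring of five atoms. C4-C8 drops to a single bond, and N2-N6 drops to a single bond.

As drawn, from left to right, this step is a 1,3-dipolar cycloaddition of an azide to an alkene.

The forecaster reasoned that neither substituent on the alkene conjugated with the double bond. It expected the loss of the alkene pi bond and the bending of the azide to cost distortion energy. The forecaster thought the trade of that pi bond and the azide's cumulated bonding for two new sigma bonds should release energy. It expected the weak nitrogen-nitrogen single bond to temper that release.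

Turning to the energies, here the level is ωB97M-V/def2-TZVP//B3LYP-D3(BJ)/def2-SVP in the gas phase, energies are told in electronic energy and a barrier is measured from the separated molecules, save where something else is named. The calculation finds an 18.3 kcal/mol barrier at ωB97M-V/def2-TZVP//B3LYP-D3(BJ)/def2-SVP in the gas phase, in electronic energy, above the separated molecules. On the height of this climb, the blind forecast of 25.0 kcal/mol for the barrier in electronic energy above the separated molecules at ωB97M-V/def2-TZVP//B3LYP-D3(BJ)/def2-SVP in the gas phase turned out 6.7 kcal/mol too high.

With zero-point energy the count stands at a 19.8 kcal/mol barrier at ωB97M-V/def2-TZVP//B3LYP-D3(BJ)/def2-SVP in the gas phase, in electronic energy with zero-point energy, above the separated molecules. The enthalpy of activation is the difference in enthalpy between the transition state and the starting point, with zero-point and thermal energy included in both. This kind of energy gives a 19.0 kcal/mol barrier at ωB97M-V/def2-TZVP//B3LYP-D3(BJ)/def2-SVP in the gas phase, in enthalpy, above the separated molecules. Free energy brings a 33.4 kcal/mol barrier at ωB97M-V/def2-TZVP//B3LYP-D3(BJ)/def2-SVP in the gas phase, in free energy (harmonic, 1 atm), above the separated molecules. The treatment of low modes gives a 33.9 kcal/mol barrier at ωB97M-V/def2-TZVP//B3LYP-D3(BJ)/def2-SVP in the gas phase, in free energy (low modes after Grimme, 1 atm), above the separated molecules. A change of standard state gives a 31.5 kcal/mol barrier at ωB97M-V/def2-TZVP//B3LYP-D3(BJ)/def2-SVP in the gas phase, in free energy (harmonic, 1 M), above the separated molecules. The same change with the low-mode treatment gives a 32.0 kcal/mol barrier at ωB97M-V/def2-TZVP//B3LYP-D3(BJ)/def2-SVP in the gas phase, in free energy (low modes after Grimme, 1 M), above the separated molecules.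

Each barrier up to here starts from the separated molecules. The complex of the two partners is the other starting point, and from it the calculation places a 24.9 kcal/mol barrier at ωB97M-V/def2-TZVP//B3LYP-D3(BJ)/def2-SVP in the gas phase, in electronic energy, above the complex of the two partners. In free energy this zero carries a 27.5 kcal/mol barrier at ωB97M-V/def2-TZVP//B3LYP-D3(BJ)/def2-SVP in the gas phase, in free energy (harmonic, 1 atm), above the complex of the two partners. Counted from the complex of the two partners the barrier in electronic energy at B3LYP-D3(BJ)/def2-SVP in the gas phase is 10.2 kcal/mol higher than counted from the separated molecules. Keep basis-set superposition in mind: with a double-zeta basis, partners that sit close use each other's basis functions, so the complex and the saddle point both come out a few kcal/mol too low relative to the separated molecules.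

The path ends with a reaction energy of -28.7 kcal/mol at ωB97M-V/def2-TZVP//B3LYP-D3(BJ)/def2-SVP in the gas phase, in electronic energy, between the minima at the two ends of the path. Its ends also show a reaction energy of -22.9 kcal/mol at B3LYP-D3(BJ)/def2-SVP in the gas phase, in electronic energy, between the minima at the two ends of the path. The two sides show a reaction energy of -36.6 kcal/mol at ωB97M-V/def2-TZVP//B3LYP-D3(BJ)/def2-SVP in the gas phase, in electronic energy, between the separate, relaxed molecules of the two sides. The blind forecast of -24.0 kcal/mol for the reaction energy in electronic energy between the separate, relaxed molecules of the two sides at ωB97M-V/def2-TZVP//B3LYP-D3(BJ)/def2-SVP in the gas phase turned out 12.6 kcal/mol too high.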